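`[CH3:9][OH:7].CC(C)(c1cccc(Cl)c1)[CH:4]=[O:3]>>[CH2:9]=[O:7].CC(C)(c1cccc(Cl)c1)[CH2:4][OH:3]`

`[CH3:9][OH:7].CCOC(C)(C)[CH:4]=[O:3]>>[CH2:9]=[O:7].CCOC(C)(C)[CH2:4][OH:3]`

Each of the two reactions drawn here, read from left to right, is an uncatalysed transfer of two hydrogens from an alcohol to a carbonyl group.

The single change between the two structures lies in one group of the aldehyde: the 3-chlorophenyl member carries a benzene ring with a chlorine at the meta position, and the ethoxy member carries an ethoxy group, bonded through its oxygen. In each member this group stands on a quaternary carbon that also bears two methyl groups and is bonded to C4, the carbonyl carbon of the aldehyde. That quaternary carbon gains and loses no bond and lies next to the reacting atom C4; the changed group is attached to this neighbour and is bonded to no reacting atom. The partner in both members is methanol, in which C9 carries O7 and H9, and O7 carries H7. In both members two bonds form, H9-C4 and H7-O3, and two break, H9-C9 and O7-H7. C9-O7 rises to a double bond, and C4-O3 drops to a single bond. The products are formaldehyde, which contains C9 and O7, and a primary alcohol in which C4 carries the former H9 and O3 carries the former H7. Each alcohol keeps the quaternary carbon and the changed group of its member.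

The level B3LYP-D3(BJ)/def2-SVP and the gas phase apply to every barrier here; gaps of 1.0 kcal/mol or less are left uncalled; each structure is optimised at B3LYP-D3(BJ)/def2-SVP, and the harmonic frequencies are computed on it at the same level; a barrier means, for both members, the height above the separated molecules; the free energies are for 298.15 K, each molecule taken as an ideal gas at 1 atm; from two separated molecules a barrier in free energy also counts the free motion that is lost when the two move as one at the saddle point, which the electronic energy leaves out.

The 3-chlorophenyl member comes to a barrier of 21.5 kcal/mol in electronic energy, the ethoxy member to one of 19.5 kcal/mol: the ethoxy member has the lower barrier, by 2.0 kcal/mol.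

In free energy one finds a barrier of 31.5 kcal/mol for the 3-chlorophenyl member and of 28.9 kcal/mol for the ethoxy member: the two lie 2.6 kcal/mol apart, and the ethoxy member has the lower barrier.

From electronic energy to free energy the 3-chlorophenyl member's barrier moves by +10.0 kcal/mol and the ethoxy member's by +9.4 kcal/mol; the gap, the ethoxy member's barrier less the 3-chlorophenyl member's, goes from -2.0 kcal/mol to -2.6 kcal/mol: a move of 0.6 kcal/mol.

For the 250 pairs counted in this class, which 226 reactions make up, a single barrier moves by a median of 9.8 kcal/mol, the gap of a pair by a median of 0.5 kcal/mol, signs left aside; eight of ten gaps stay within 0.9 kcal/mol; among the 136 pairs with a called gap in electronic energy the order is the same in free energy for 110, the other way round for none and too close to call for 26; this pair is among those counted.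

For a further pair of this class, the gap in electronic energy carries over to free energy as it is, within 0.9 kcal/mol in eight cases of ten; a single barrier is another matter: its median move, 9.8 kcal/mol, is at least twice the gap's, 0.5 kcal/mol; the 0.9 kcal/mol comes from the spread of the gaps' moves and says nothing of the error of the harmonic treatment.

With 0.6 kcal/mol, the move of this pair's gap lies within the allowance of 0.9 kcal/mol; the ethoxy member has the lower barrier in electronic energy and in free energy alike: the order holds.

How often such an estimate holds was counted on some computed cases of the class; for further cases it may hold less often.

On the same geometries the more reliable ωB97M-V/def2-TZVP gives electronic barriers of 30.5 kcal/mol for the 3-chlorophenyl member and 28.8 kcal/mol for the ethoxy member.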